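On seeing the structures, a forecaster would look straight at the acetyl group on the quaternary ring carbon in the reaction as drawn, `COC(=O)O[C:9]1=[CH:1][C@:2](C)([C:5](C)=O)[CH:3]=[CH:8]1>>COC(=O)O[C:9]1=[CH:8][CH:3]=[C:2](C)[C@H:1]1[C:5](C)=O`. The ring holds five carbons. In the reactant, C2 carries a methyl group and, through the carbonyl carbon C5, the acetyl group, while double bonds join C9 to C1 and C3 to C8. C9 also carries the carbonate group. In the product, C5 is bonded to C1, which bears a hydrogen, and C2 is an alkene carbon still bearing its methyl group. The bond C5-C2 breaks and the bond C5-C1 forms. C1-C9 and C8-C3 drop to single bonds, and C2-C3 and C9-C8 rise to double bonds. As drawn, from left to right, this step is a [1,5]-sigmatropic shift of an acyl group around a cyclopentadiene ring.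

The forecaster pictured a bridged, three-centred arrangement on the way across, with C5 partly bonded to C1 and C2 at once. The forecaster reasoned that the acetyl carbonyl could accept electron density from the ring and stabilise that bridge. An acyl group should therefore migrate well, and the barrier was expected to lie clearly below that of an alkyl shift. The forecaster judged that the step should be slightly downhill, with a conjugated diene still present in the product and a new trisubstituted alkene carrying the methyl group. A step of that kind should keep the transition state close to symmetric. The forecaster concluded that C5-C2 and C5-C1 should be of similar length there, both stretched past a normal single bond. The forming bond was expected to be a little longer than the breaking one. The transition state as a whole should look central.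

The calculation can now speak to each of these items in turn. Energies are given in electronic energy at ωB97M-V/def2-TZVP//B3LYP-D3(BJ)/def2-SVP in the gas phase, unless something else is named, and a barrier is counted from the reactant at its lowest located minimum. The climb to the transition state comes out as a barrier in electronic energy above the reactant at its lowest located minimum at ωB97M-V/def2-TZVP//B3LYP-D3(BJ)/def2-SVP in the gas phase that comes to 30.0 kcal/mol. The blind forecast of 32.0 kcal/mol for the barrier in electronic energy above the reactant at its lowest located minimum at ωB97M-V/def2-TZVP//B3LYP-D3(BJ)/def2-SVP in the gas phase lies 2.0 kcal/mol over the calculated value and counts as a hit. Across the whole step the calculation has a reaction energy of -1.6 kcal/mol in electronic energy between the separate, relaxed molecules of the two sides at ωB97M-V/def2-TZVP//B3LYP-D3(BJ)/def2-SVP in the gas phase.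

Geometry comes next, beginning with the bond that the acetyl group leaves. The path opens with C5-C2 measuring 1.56 Å at the reactant end of the path. The optimised saddle point then has C5-C2 measuring 1.96 Å at the transition state. The forecast of 1.95 Å for C5-C2 is 0.01 Å shorter than the calculated value and counts as a hit. On the side of the receiving carbon, the same structure has C5-C1 measuring 1.96 Å. The forecast of 2.00 Å for C5-C1 is 0.04 Å longer than the calculated value and counts as a hit. C5-C1 at the transition state, 1.96 Å, and C5-C2, 1.96 Å, are about the same. The new bond ends with C5-C1 measuring 1.54 Å at the product end of the path.

Lengths alone leave the ring out of account, and bond orders bring it in. By bond order is meant the Wiberg bond order in the IAO basis, by charge the IAO charge, at B3LYP-D3(BJ)/def2-SVP. At the migrating carbon the saddle point shows a C5-C1 bond order of 0.37 at the transition state and a C5-C2 bond order of 0.41. The ring bonds take part, with a C2-C3 bond order of 1.31 and a C9-C8 bond order of 1.35. Beside them stand a C1-C9 bond order of 1.34 and a C8-C3 bond order of 1.47.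

How far have the two bonds at C5 come? C5-C1 has covered 39% of the way to its product bond order, and C5-C2 has covered 56% of the way to its product bond order. On average the two forming and breaking bonds stand at 48% of their change in bond order. Along the path the bonds change in one stage. As for the look of the saddle point, the blind forecast that the transition state would be central holds: this is a central transition state.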